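Notes to self, azide plus nitroalkene, walked from the reactant end. Start where nothing has changed yet: two separate molecules, the allyl azide `C=CC[N:7]=[N+:1]=[N-:2]` and the nitropropene `C[C:3]([N+](=O)[O-])=[CH2:8]`. In the azide, N7 is the nitrogen that carries the allyl group, N1 is the middle nitrogen with the formal positive charge, and N2 is the terminal nitrogen with the formal negative charge. In the alkene, C3 carries both the methyl group and the nitro group, and C8 is the methylene end.

The product is `C=CC[N:7]1[N:1]=[N:2][C@:3](C)([N+](=O)[O-])[CH2:8]1`. It has a five-membered ring made of three nitrogens and two carbons. To get there, N7-C8 forms and N2-C3 forms. C8-C3 and N7-N1 each drop to a single bond. N1-N2 is drawn as a double bond in reactant and product, so I leave that one to the bond orders. C3 ends up as a stereocentre with four different neighbours.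

Questions to carry along the path. How many stages does the path have? Where on it does the transition state lie? How far has each of the two new bonds come at the points I look at? How high is the climb?

Conventions, written down once: bond orders are Wiberg bond orders in the IAO basis. Also, the level is B3LYP-D3(BJ)/def2-SVP in the gas phase and the energies are given in electronic energy, unless something else is named; a barrier is counted from the complex of the two partners.

On the shape of the path, the calculation finds that the path has a single stage.

Now the reactant end of the stretch. What to look at there is the two nitrogen-carbon contacts between the ends of the azide and the two alkene carbons, and the energy that goes with them: at 4% of the stretch of the path in which the bonds change the electronic energy at B3LYP-D3(BJ)/def2-SVP in the gas phase is 6.7 kcal/mol above the complex of the two partners, with N7-C8 at 2.43 Å (bond order 0.09), N2-C3 at 2.71 Å (0.04).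

Next thing to look for is the top of the profile. Computed, the transition state lies at 43% of the stretch of the path in which the bonds change. At that place the same two contacts are what to watch: at 43% of the stretch of the path in which the bonds change the electronic energy at B3LYP-D3(BJ)/def2-SVP in the gas phase is 15.0 kcal/mol above the complex of the two partners, with N7-C8 at 2.04 Å (bond order 0.39), N2-C3 at 2.27 Å (0.28). As a verdict on its position, judged by how far the bond changes have come, the transition state is early.

The climb itself comes out as a barrier of 15.0 kcal/mol in electronic energy above the complex of the two partners at B3LYP-D3(BJ)/def2-SVP in the gas phase. A single point on the same geometry has a barrier of 19.6 kcal/mol in electronic energy above the complex of the two partners at ωB97M-V/def2-TZVP//B3LYP-D3(BJ)/def2-SVP in the gas phase.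

Past the top, where does each new bond pass its midpoint? For the bond at the methylene end, N7-C8 reaches half of its change at 50% of the stretch of the path in which the bonds change. For the bond at the carbon with the nitro group, N2-C3 reaches half of its change at 61% of that stretch.

Finally the product end. What to check is whether the two contacts now look like ring bonds, and where the energy stands relative to the starting complex: at 96% of the stretch of the path in which the bonds change the electronic energy at B3LYP-D3(BJ)/def2-SVP in the gas phase is 16.0 kcal/mol below the complex of the two partners, with N7-C8 at 1.51 Å (bond order 0.94), N2-C3 at 1.66 Å (0.86).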